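A: How far can the median of a class stand in for one of its members? I have a case to try it on.

B: Start with the structures, then.

A: The reactant is `[H]/N=[CH:9]/[O:3][NH:8]C(=C)C`. O3 sits between C9 and N8. C9 is the carbon of the formimidoyl end and carries a double bond to a terminal nitrogen. N8 holds one hydrogen and the isopropenyl group.

B: And the product?

A: `[H]/N=[CH:9]/[N@H+:8](C(=C)C)[O-:3]`. Here C9 is attached to N8. O3 stays on N8 alone and is drawn with a negative formal charge, while N8, now with four neighbours, is drawn with a positive one.

B: So which bonds change?

A: Two. N8-C9 forms and C9-O3 breaks. The bond between N8 and O3 is drawn single on both sides. The carbon moves from the oxygen to the neighbouring nitrogen.

B: Then the reacting atoms are C9, O3 and N8 only. What ring do they make at the saddle point?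

A: A ring of three atoms.

B: A neutral molecule goes to one drawn with separated formal charges, through a triangle. How high is the climb, and where does the product lie? State the convention before you answer.

A: For the energies, barriers are counted from the minimum at the reactant end of the path; unless something else is named they are given in electronic energy, in the gas phase, at ωB97M-V/def2-TZVP//B3LYP-D3(BJ)/def2-SVP. For this reaction the saddle point search yields a barrier of 47.6 kcal/mol in electronic energy above the minimum at the reactant end of the path at ωB97M-V/def2-TZVP//B3LYP-D3(BJ)/def2-SVP in the gas phase.

B: And the far end of the path?

A: The two minima are separated by a reaction energy of 28.9 kcal/mol in electronic energy between the minima at the two ends of the path at ωB97M-V/def2-TZVP//B3LYP-D3(BJ)/def2-SVP in the gas phase.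

B: Where along the path does the saddle point sit?

A: In the calculation, the transition state is late.

B: Now the class. What makes it one class, and over what are its numbers counted?

A: I take the two questions in turn.

The class is defined by the bonds that form and break (N8-C9 forms, and C9-O3 breaks), by one reactant molecule and by the RGD1 data set, computed anew at B3LYP-D3(BJ)/def2-SVP; nothing else is shared by rule. The numbers of the class are counted over the 32 reactions of this class from the RGD1 data set that we have computed anew, each with a path of our own that joins its two ends.

B: What is the anchor?

A: The card has a median barrier of the class of 52.5 kcal/mol in electronic energy above the minimum at the reactant end of the path. Beside it stands a median reaction energy of the class of 21.4 kcal/mol in electronic energy.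

B: That median is not this reaction's barrier. What does the card say for our case when our case is taken out?

A: Here the class card's estimate of 52.6 kcal/mol for the barrier in electronic energy above the minimum at the reactant end of the path at ωB97M-V/def2-TZVP//B3LYP-D3(BJ)/def2-SVP in the gas phase, made without this reaction, came out 5.0 kcal/mol too high.

B: How far does the card miss when the same test goes round the class?

A: That count comes to a mean absolute error of 7.2 kcal/mol for the card's own estimate of the barrier in electronic energy (the median of the other members), each member left out in turn.

B: I leave the two numbers side by side. On to the geometry. What spread does the forming bond show across the class?

A: The range runs from a 10th-percentile N8-C9 length of 1.55 Å at the transition states of the class to a 90th-percentile N8-C9 length of 1.98 Å.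

B: And the breaking bond?

A: For it the card holds a median C9-O3 length of 1.76 Å and a 90th-percentile C9-O3 length of 2.04 Å.

B: What lengths does the card propose for our triangle?

A: For the forming bond, the class card's estimate of 1.71 Å for N8-C9 at the transition state, made without this reaction, came out 0.14 Å too long. For the breaking bond, the class card's estimate of 1.80 Å for C9-O3 at the transition state, made without this reaction, came out 0.16 Å too long.

B: Then close with what the optimised saddle point itself has.

A: The optimised structure has N8-C9 at 1.57 Å and C9-O3 at 1.64 Å at the transition state.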